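`C[C:2]1=[CH:7][C@H:3](c2ccccc2)[N:9]=[N:4][CH2:1]1`

Notes on this one, starting from the drawing. The ring has six atoms: C1, C2, C7, C3, N9 and N4, with N9 and N4 doubly bonded to each other. C3 sits next to N9 and carries the phenyl group and one hydrogen. C1 sits next to N4 and is a methylene. C2 carries the methyl group and is doubly bonded to C7.

The step as drawn: `C[C:2]1=[CH:7][C@H:3](c2ccccc2)[N:9]=[N:4][CH2:1]1>>C[C:2](/[CH:7]=[CH:3]\c1ccccc1)=[CH2:1].[N:9]#[N:4]`.

As drawn, from left to right, this step is a retro-Diels-Alder loss of dinitrogen from a 3,6-dihydropyridazine to a diene.

Reading the two sides against each other, C3-N9 and C1-N4 break. C3-C7 rises to a double bond, C2-C1 rises to a double bond, and C7-C2 drops to a single bond. N4-N9 rises to a triple bond.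

The saddle point and the minima on both sides were optimised at B3LYP-D3(BJ)/def2-SVP, and every other level in these notes is a single point on those geometries. How high is the barrier at that level? What does each of the other levels give for this same saddle point?

For these notes, unless something else is named, an energy here is an electronic energy at B3LYP-D3(BJ)/def2-SVP in the gas phase, and a barrier is counted from the reactant at its lowest located minimum. The calculation has a barrier of 10.3 kcal/mol in electronic energy above the reactant at its lowest located minimum at B3LYP-D3(BJ)/def2-SVP in the gas phase. With another basis set on the same structures there is a barrier of 9.4 kcal/mol in electronic energy above the reactant at its lowest located minimum at B3LYP-D3(BJ)/6-31G(d)//B3LYP-D3(BJ)/def2-SVP in the gas phase. The next basis set gives a barrier of 8.9 kcal/mol in electronic energy above the reactant at its lowest located minimum at B3LYP-D3(BJ)/def2-TZVP//B3LYP-D3(BJ)/def2-SVP in the gas phase. A further functional enters with a barrier of 14.5 kcal/mol in electronic energy above the reactant at its lowest located minimum at PBE0-D3(BJ)/def2-SVP//B3LYP-D3(BJ)/def2-SVP in the gas phase. The pair that remains opens with a barrier of 16.9 kcal/mol in electronic energy above the reactant at its lowest located minimum at ωB97X-D/def2-SVP//B3LYP-D3(BJ)/def2-SVP in the gas phase. Its companion level has a barrier of 15.4 kcal/mol in electronic energy above the reactant at its lowest located minimum at ωB97X-D/def2-TZVP//B3LYP-D3(BJ)/def2-SVP in the gas phase.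

What reaction energy goes with each level, in the same order? The geometry's own level has a reaction energy in electronic energy between the separate, relaxed molecules of the two sides at B3LYP-D3(BJ)/def2-SVP in the gas phase that comes to -30.1 kcal/mol. Beside it stands a reaction energy in electronic energy between the separate, relaxed molecules of the two sides at B3LYP-D3(BJ)/6-31G(d)//B3LYP-D3(BJ)/def2-SVP in the gas phase that comes to -29.0 kcal/mol. The next entry is a reaction energy in electronic energy between the separate, relaxed molecules of the two sides at B3LYP-D3(BJ)/def2-TZVP//B3LYP-D3(BJ)/def2-SVP in the gas phase that comes to -36.4 kcal/mol. Then comes a reaction energy in electronic energy between the separate, relaxed molecules of the two sides at PBE0-D3(BJ)/def2-SVP//B3LYP-D3(BJ)/def2-SVP in the gas phase that comes to -22.0 kcal/mol. The pair that remains has a reaction energy in electronic energy between the separate, relaxed molecules of the two sides at ωB97X-D/def2-SVP//B3LYP-D3(BJ)/def2-SVP in the gas phase that comes to -27.4 kcal/mol. Its companion entry is a reaction energy in electronic energy between the separate, relaxed molecules of the two sides at ωB97X-D/def2-TZVP//B3LYP-D3(BJ)/def2-SVP in the gas phase that comes to -33.7 kcal/mol.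

Back to the barrier, with each level now held against the geometry's own. Taking them in turn, set against B3LYP-D3(BJ)/def2-SVP, B3LYP-D3(BJ)/6-31G(d)//B3LYP-D3(BJ)/def2-SVP moves the barrier, counted from the reactant at its lowest located minimum, by 0.9 kcal/mol, which counts as about the same, both in electronic energy in the gas phase. For the second, set against B3LYP-D3(BJ)/def2-SVP, B3LYP-D3(BJ)/def2-TZVP//B3LYP-D3(BJ)/def2-SVP lowers the barrier, counted from the reactant at its lowest located minimum, by 1.5 kcal/mol, both in electronic energy in the gas phase. With the third, set against B3LYP-D3(BJ)/def2-SVP, PBE0-D3(BJ)/def2-SVP//B3LYP-D3(BJ)/def2-SVP raises the barrier, counted from the reactant at its lowest located minimum, by 4.2 kcal/mol, both in electronic energy in the gas phase. For the fourth, set against B3LYP-D3(BJ)/def2-SVP, ωB97X-D/def2-SVP//B3LYP-D3(BJ)/def2-SVP raises the barrier, counted from the reactant at its lowest located minimum, by 6.5 kcal/mol, both in electronic energy in the gas phase. And for the fifth, set against B3LYP-D3(BJ)/def2-SVP, ωB97X-D/def2-TZVP//B3LYP-D3(BJ)/def2-SVP raises the barrier, counted from the reactant at its lowest located minimum, by 5.0 kcal/mol, both in electronic energy in the gas phase.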